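The question is what the step `O=C(C(F)(F)F)[C:6]1=[CH:9][C@H:4](c2ccccc2)[S:2](=O)(=O)[CH2:5]1>>O=C(C(F)(F)F)[C:6](/[CH:9]=[CH:4]\c1ccccc1)=[CH2:5].O=[S:2]=O` does to its atoms and bonds. On the left, sulfur S2 carries two oxo oxygens and is bonded to C4 and C5. C4 bears a phenyl group and one hydrogen and is a stereocentre, while C5 is a methylene carbon. Next to C5 stands C6, which bears a trifluoroacetyl group and is doubly bonded to C9, a carbon with one hydrogen. The step drawn here, read from left to right, is a cheletropic loss of sulfur dioxide from a 3-sulfolene to a diene. The left side is one molecule, a five-membered cyclic sulfone with one carbon-carbon double bond in its ring. The right side is two molecules: sulfur dioxide, made up of S2 and its two oxygens, and an open-chain diene whose four-carbon backbone runs C5, C6, C9, C4. Two bonds break, C4-S2 and C5-S2. No pair of atoms that is unbonded on the left is bonded on the right. Within the carbon backbone, C4-C9 rises to a double bond, C6-C5 rises to a double bond, and C9-C6 drops to a single bond. C5 is now a methylene end of the diene. C4 is the other end, and its stereocentre is gone. The drawing gives the C4-C9 double bond the Z geometry, with the phenyl group and C6 on the same side. The trifluoroacetyl group stands on an inner carbon of the diene, with its carbonyl carbon attached to C6. Throughout this class one molecule becomes two; geometries, harmonic frequencies and energies are all computed at B3LYP-D3(BJ)/def2-SVP in the gas phase; both reaction energies are differences between the separate, relaxed molecules of the two sides, product side less reactant side; free energies are for ideal gases at 298.15 K, each species at 1 atm. This step's reaction energy is 11.5 kcal/mol in electronic energy and -5.0 kcal/mol in free energy: a correction of -16.5 kcal/mol. One molecule ends as two, so vibration has turned into free motion: the entropy term alone comes to -14.3 kcal/mol; the remaining -2.2 kcal/mol of the correction comes from zero-point energy and thermal enthalpy. Whatever the class, over 8,144 computed steps in which one molecule becomes two, the largest with 24 non-hydrogen atoms, -15.1 kcal/mol is the median correction, and from -17.1 kcal/mol to -13.3 kcal/mol lie four in five; so a step of no known class is estimated by its electronic reaction energy less 15.1 kcal/mol, with 2.0 kcal/mol as the margin. That margin comes from the steps counted, most of which lose a small molecule, and does not hold for every class: many steps that split a molecule take off about 18 kcal/mol. Narrowed to this class (493 counted steps) the median correction is -16.5 kcal/mol and four in five fall between -17.4 kcal/mol and -15.9 kcal/mol; this step lies inside that range. Knowing the class sharpens the estimate: take 16.5 kcal/mol off the electronic reaction energy of a further step to reach the one in free energy, margin 0.9 kcal/mol (how far that range reaches from its median); the two margins come from how far the corrections scatter; the error of the level itself is in neither. On this step, by the count of molecules alone, 11.5 kcal/mol less 15.1 kcal/mol gives -3.6 kcal/mol, 1.4 kcal/mol from the computed -5.0 kcal/mol: inside the count's margin of 2.0 kcal/mol. With the class's median, 11.5 kcal/mol less 16.5 kcal/mol, the estimate for this step, -5.0 kcal/mol, meets the computed value to the tenth; of the two the class's rule lands nearer. On the same geometries the more reliable ωB97M-V/def2-TZVP gives this step an electronic reaction energy of +19.0 kcal/mol. In free energy that makes +2.5 kcal/mol, which is uphill, not downhill.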